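The forecaster pictured one motion on seeing `C[C:1](CC#N)=[CH2:10].N#Cc1cccc([C:6](=[O:5])[O:2][OH:4])c1>>C[C@:1]1(CC#N)[CH2:10][O:4]1.N#Cc1cccc([C:6]([OH:5])=[O:2])c1`: the outer peroxide oxygen passing to both alkene carbons as the peroxide bond cleaves and the proton migrates to the carbonyl oxygen. As drawn, from left to right, this step is an epoxidation of an alkene by a peracid (the Prilezhaev reaction). Partner A is `[CH2:10]=[C:1](C)CC#N`, which bears C1 and C10, and partner B is `N#Cc1cccc([C:6](=[O:5])[O:2][OH:4])c1`, which bears O2, O4, O5, C6 and H4.

The drawing can be read directly. C1 carries a methyl group and a cyanomethyl group, and C10 is the terminal methylene end of the double bond. On the other molecule, the ring bears a cyano group meta to the peroxy acid function. C6 is the carbonyl carbon, doubly bonded to O5 and singly bonded to O2, and O2 is joined to O4, which holds H4. Across the arrow, C10-O4 and C1-O4 form, O4-O2 and O4-H4 break, and H4-O5 forms. In the drawing, O2-C6 rises to a double bond, while C6-O5 and C10-C1 each drop to a single bond. One product is a three-membered ring holding one oxygen, and the other is the carboxylic acid.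

The forecaster reasoned that C1 as the more substituted carbon would carry partial positive charge better, so that O4 should bond more tightly to the terminal carbon C10. In the forecaster's view the peroxide bond O4-O2 should be substantially stretched from its equilibrium value and yet remain unbroken. The forecaster concluded that the transition state should be central, with the stretch of the breaking bond set against the approach of the forming bonds. For the energy, the forecaster reasoned that the methyl group should feed electron density into the double bond. It reasoned that the cyano group one carbon removed from C1 would partly cancel that gain. The forecaster expected the cyano group on the ring to make the electrophilic oxygen a better acceptor. The forecaster concluded that the barrier should sit somewhat below that of an unsubstituted peracid with a simple alkene.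

The account of the calculation can start from the geometry of the saddle point. The optimised structure has a C10-O4 distance of 2.08 Å at the transition state. The forecast of 2.05 Å for C10-O4 was 0.03 Å too short, which counts as a hit. At the same point, C10-O4 at the transition state, 2.08 Å, and C1-O4, 2.09 Å, are about the same. For the peroxide bond, the path runs from an O4-O2 distance of 1.42 Å at the reactant end of the path to an O4-O2 distance of 1.83 Å at the transition state. The forecast of 1.88 Å for O4-O2 was 0.05 Å too long, which counts as a hit. On the side of the migrating proton, H4-O5 at the transition state, 1.61 Å, is longer than O4-H4, 1.01 Å.

Electronic measures describe the same structure in a second way. The charges are IAO charges and the bond orders are of Wiberg's kind, in the IAO basis, at B3LYP-D3(BJ)/def2-SVP. Here C10-O4 has made 34% of its change in bond order at the transition state, and C1-O4 has made 29% of its change in bond order. Of the three remaining bonds, O4-O2 has made 47% of its change in bond order. The two bonds to the proton stand apart: O4-H4 has made 10% of its change in bond order, and H4-O5 has made 15% of its change in bond order. The several forming and breaking bonds have made 27% of their change in bond order on average. The blind forecast that the transition state would be central does not hold: this is an early transition state. Around the carbonyl carbon, the structure has an O2-C6 bond order of 1.31 at the transition state and a C6-O5 bond order of 1.56. As for the sequence of events, along the path O4-O2 changes before O4-H4, and along the path H4-O5 and O4-H4 change together. The path has a single stage.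

What passes between the two molecules can be followed next. Partner A has given up 0.34 e of charge at the transition state, and partner B has taken up 0.34 e of charge at the transition state. Inside partner B, the calculation has O2 with a charge of -0.16 e at the reactant end of the path and O2 with a charge of -0.34 e at the transition state. The frontier orbitals of the separate partners offer two pairings, and the gap from the HOMO of partner B to the LUMO of partner A at B3LYP-D3(BJ)/def2-SVP, 7.6 eV, is larger than the gap from the HOMO of partner A to the LUMO of partner B at B3LYP-D3(BJ)/def2-SVP, 5.0 eV.

Energies are the remaining question. What follows is electronic energy at ωB97M-V/def2-TZVP on geometries from B3LYP-D3(BJ)/def2-SVP in the gas phase wherever nothing else is named, with each barrier counted from the separated molecules. The step as a whole comes with a reaction energy of -52.5 kcal/mol in electronic energy between the separate, relaxed molecules of the two sides at ωB97M-V/def2-TZVP//B3LYP-D3(BJ)/def2-SVP in the gas phase. Splitting the saddle point into its two partners gives a first view of the cost. The electronic distortion energy of partner A at B3LYP-D3(BJ)/def2-SVP in the gas phase, 1.6 kcal/mol, is smaller than that of partner B, 26.7 kcal/mol. The 1.6 kcal/mol of electronic energy to distort partner A, the 26.7 kcal/mol of electronic energy to distort partner B and the electronic interaction energy of -17.9 kcal/mol between them add up to the barrier of 10.4 kcal/mol in electronic energy above the separated molecules at B3LYP-D3(BJ)/def2-SVP in the gas phase. A continuum medium can be tried on the same structures. Going from the gas phase to a conductor-like polarizable continuum model of acetonitrile at B3LYP-D3(BJ)/def2-SVP, in electronic energy, lowers the barrier, counted from the separated molecules, by 1.1 kcal/mol. For the other polar treatment, going from the gas phase to the SMD (solvation model based on density) continuum model of acetonitrile at B3LYP-D3(BJ)/def2-SVP, in electronic energy, moves the barrier, counted from the separated molecules, by 0.7 kcal/mol, which counts as about the same. The height of the barrier can then be compared across functionals. Keeping the structures of the saddle point and of the minima on both sides as B3LYP-D3(BJ)/def2-SVP gave them, the barrier in electronic energy above the separated molecules in the gas phase is 10.4 kcal/mol at B3LYP-D3(BJ)/def2-SVP, 25.8 kcal/mol at M06-2X/def2-TZVP, 13.9 kcal/mol at PBE0-D3(BJ)/def2-SVP, 21.4 kcal/mol at ωB97X-D/def2-TZVP and 21.3 kcal/mol at ωB97M-V/def2-TZVP. The blind forecast of 15.0 kcal/mol for the barrier in electronic energy above the separated molecules at ωB97M-V/def2-TZVP//B3LYP-D3(BJ)/def2-SVP in the gas phase was 6.3 kcal/mol too low.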